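The bromo member, as drawn: `Brc1ccccc1[C:6]1=[CH:10][C:8](=[O:3])[C:2](=[O:5])[O:7]1>>Brc1ccccc1[C:6]([CH:10]=[C:8]=[O:3])=[O:7].[C-:2]#[O+:5]`. The 1,3-dioxolan-2-yl member, as drawn: `c1ccc([C:6]2=[CH:10][C:8](=[O:3])[C:2](=[O:5])[O:7]2)c(C2OCCO2)c1>>c1ccc([C:6]([CH:10]=[C:8]=[O:3])=[O:7])c(C2OCCO2)c1.[C-:2]#[O+:5]`. Read from left to right, both reactions drawn here are of one class: each is a loss of carbon monoxide from a furan-2,3-dione to an alpha-oxoketene.

One substituent separates the two: the bromo member carries a bromine atom on its benzene ring, and the 1,3-dioxolan-2-yl member carries a 1,3-dioxolan-2-yl group at the same ring position. The labels are the same in both, so one description of the reacting atoms does for the pair. Each reactant has a five-membered ring with one ring oxygen, two neighbouring carbonyl carbons and one carbon-carbon double bond. Going round it: O7 is bonded to C2 and C6, C2 carries O5 and is bonded to C8, C8 carries O3 and is bonded to C10, and C10 is double-bonded to C6. Two bonds break, O7-C2 and C2-C8, and no bond forms between atoms that start out unconnected. C2 leaves the ring with O5 attached, as carbon monoxide, and C2-O5 rises to a triple bond. In the open chain that remains, O7-C6 rises to a double bond, C10-C6 drops to a single bond, and C8-C10 rises to a double bond. The second product is the alpha-oxoketene: C6 is its ketone carbon and C8, still carrying O3, is its ketene end. C6 also holds the benzene ring. The changed group stands on the ring carbon next to the one bonded to C6. It is on no atom that gains or loses a bond and on no neighbour of one: one further ring carbon lies between its ring carbon and C6.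

All barriers here are electronic energies from one level, B3LYP-D3(BJ)/def2-SVP; both members' barriers are counted from the reactant at its lowest located minimum; the geometries come from the gas phase for both media; gaps of 1.0 kcal/mol or less are left uncalled. In the gas phase, the bromo member has a barrier of 28.8 kcal/mol and the 1,3-dioxolan-2-yl member one of 29.9 kcal/mol; between the two lies a gap of 1.1 kcal/mol, the bromo member being the lower. The barriers in a conductor-like polarizable continuum model of toluene are 30.4 kcal/mol for the bromo member and 31.4 kcal/mol for the 1,3-dioxolan-2-yl member: the two lie 1.0 kcal/mol apart, too close to call. The change from the gas phase to the conductor-like model of toluene moves the bromo member's barrier by +1.6 kcal/mol and the 1,3-dioxolan-2-yl member's by +1.5 kcal/mol; taken as the 1,3-dioxolan-2-yl member's barrier less the bromo member's, the gap is +1.1 kcal/mol in the gas phase and +1.0 kcal/mol in the conductor-like model of toluene, a move of 0.1 kcal/mol. For the 345 pairs counted in this class, which 238 reactions make up, the sizes of the moves have these medians: 1.6 kcal/mol for a barrier, 0.2 kcal/mol for a gap; for eight of ten gaps the move is 0.5 kcal/mol or less; where the gap is called in the gas phase, in 196 pairs, the order holds in the conductor-like model of toluene in 185, turns in none and is too close to call in 11; this pair is among those counted. For a further pair of this class, what the gap is in the gas phase serves as the estimate in the conductor-like model of toluene, and eight of ten stay within 0.5 kcal/mol of that; the barriers themselves move at least twice as far: 1.6 kcal/mol in the median against 0.2 kcal/mol; what is counted is what the change of medium does to a pair's gap, not the error of the continuum model. This pair's gap moves by 0.1 kcal/mol, within the allowance of 0.5 kcal/mol; the order of the two is called in the gas phase and too close to call in the conductor-like model of toluene.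

How often such an estimate holds was counted on some computed cases of the class; for further cases it may hold less often.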